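`CC[C:5](/[CH:7]=[N:3]/c1ccc(C#N)cc1)=[N+:4]=[N-:2]`

An ethyl group sits on C5 and a phenyl ring with a cyano group in the para position sits on N3 in the reaction as drawn, `CC[C:5](/[CH:7]=[N:3]/c1ccc(C#N)cc1)=[N+:4]=[N-:2]>>CC[c:5]1[cH:7][n:3](-c2ccc(C#N)cc2)[n:2][n:4]1`.

As drawn, from left to right, this step is a ring closure of an alpha-diazoimine to a 1,2,3-triazole.

The left side is one open-chain molecule, `CC[C:5](/[CH:7]=[N:3]/c1ccc(C#N)cc1)=[N+:4]=[N-:2]`, and the right side is one molecule, `CC[c:5]1[cH:7][n:3](-c2ccc(C#N)cc2)[n:2][n:4]1`. On the left, the diazo unit stands on C5: N4 is its inner nitrogen, with a formal positive charge, and N2 is its terminal nitrogen, with a formal negative charge. C7 is the imine carbon and bears one hydrogen, and N3 is the imine nitrogen. The atoms N2, N4, C5, C7 and N3 make up an unbranched chain with N2 and N3 at its two ends. The new bond on the right is N3-N2, which links those two ends. The product's ring holds five atoms, three adjacent nitrogens and two carbons. N3-N2 is the one bond that forms, and no bond breaks. The drawing on the right carries no formal charges. In the form of the ring written with localised double bonds, C7-C5 rises to a double bond, and N3-C7 and C5-N4 each drop to a single bond.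

Geometries, harmonic frequencies and energies are all computed at B3LYP-D3(BJ)/def2-SVP in the gas phase; a reaction energy here is the product side's energy less the reactant side's, taken between the minima at the two ends of the path; the class is one in which one molecule becomes another; for the free energies every species is an ideal gas at 1 atm and 298.15 K; the entropy term is minus the temperature times the change of entropy, product side less reactant side, a plus sign for entropy lost.

This step has an electronic reaction energy of -18.6 kcal/mol; in free energy it stands at -15.6 kcal/mol: a correction of +3.0 kcal/mol.

By itself the entropy term is +1.8 kcal/mol: no molecule is gained or lost, so almost none of the free motion becomes vibration, or vibration free motion; what is left of the correction, +1.2 kcal/mol, is zero-point energy and thermal enthalpy.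

Over all 676 computed steps in which one molecule becomes another, whatever their class, none larger than 25 non-hydrogen atoms, the middle one of the corrections is +0.7 kcal/mol; four in five stay between -1.7 kcal/mol and +3.7 kcal/mol; for any such step of a class not counted here the rule by the count of molecules lets the electronic reaction energy stand as the estimate; margin 3.7 kcal/mol.

+3.4 kcal/mol is the median correction of 39 counted steps of this one class; four in five of them lie from +2.9 kcal/mol to +3.9 kcal/mol; this step's own correction lies inside that range.

The reaction energy in free energy of a further step of this class is estimated as its electronic reaction energy plus 3.4 kcal/mol, the margin being 0.5 kcal/mol, which is that range's greatest distance from the median and holds at least four in five of the counted corrections; both margins are on the correction between the two kinds of energy, neither on the level's own error.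

This step by the count of molecules: -18.6 kcal/mol unchanged, against -15.6 kcal/mol from the calculation, a gap of 3.0 kcal/mol, inside the count's margin of 3.7 kcal/mol.

Worked with the class's median, -18.6 kcal/mol plus 3.4 kcal/mol comes to -15.2 kcal/mol, which lies 0.4 kcal/mol from the computed -15.6 kcal/mol, inside the class's margin of 0.5 kcal/mol; on this step the class's rule is the closer of the two.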